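At the reactant end of the path stand two partners, the azomethine ylide and the alkyne, with neither new bond in place. The step as drawn is `C=C/[CH:9]=[N+:4](\C)[CH2-:2].C[C:1]#[C:3]c1ncco1>>C=C[C@@H:9]1[N:4](C)[CH2:2][C:3](c2ncco2)=[C:1]1C`. As drawn, from left to right, this step is a 1,3-dipolar cycloaddition of an azomethine ylide to an alkyne.

In the ylide, C9 is double-bonded to N4 and carries a vinyl group. N4 bears a methyl group and the formal positive charge, and C2 is a methylene end with the formal negative charge. In the alkyne, a triple bond joins C1 and C3; C1 carries a methyl group and C3 carries the oxazole ring.

The drawn product holds a five-membered ring of C9, N4, C2, C3 and C1. Two bonds form, C9-C1 and C2-C3, and both run from the ylide to the alkyne: C9 joins the carbon with the methyl group, and C2 joins the carbon with the oxazole ring. C9-N4 drops to a single bond. C1-C3 is drawn as a double bond in the new ring. C9 is a stereocentre there and holds the vinyl group, and the methyl group stays on N4.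

Three things are open: the place of the transition state on the path, the state of the forming bonds there, and its height. Energies and bond orders now enter the account. Here the level is B3LYP-D3(BJ)/def2-SVP in the gas phase, energies are told in electronic energy and a barrier is measured from the complex of the two partners, save where something else is named. Bond orders are Wiberg bond orders in the IAO basis.

Where on the path does the transition state lie? The transition state lies at 29% of the stretch of the path in which the bonds change. How far have the two forming bonds come at that saddle point? At the transition state the two forming bonds stand, on average, at 21% of their change in bond order; under 40% counts as early and over 60% as late, so it is early; the per cent of the stretch measures something else, the place on the way. How high does the transition state stand? The calculation gives a barrier that comes to 7.1 kcal/mol in electronic energy above the complex of the two partners at B3LYP-D3(BJ)/def2-SVP in the gas phase. Beside it stands a barrier that comes to 6.6 kcal/mol in electronic energy above the complex of the two partners at ωB97M-V/def2-TZVP//B3LYP-D3(BJ)/def2-SVP in the gas phase.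

The bonds to watch along the path are C9-C1 and C2-C3. In the calculation, the point at 51% of the stretch of the path in which the bonds change has an electronic energy at B3LYP-D3(BJ)/def2-SVP in the gas phase of 0.0 kcal/mol above the complex of the two partners, with 2.19 Å for C9-C1 (bond order 0.49), 2.06 Å for C2-C3 (0.54). C9-C1 and C2-C3 remain the bonds to look at, and the point at 97% of that stretch has an energy of -45.3 kcal/mol, with 1.59 Å for C9-C1 (bond order 0.93), 1.55 Å for C2-C3 (0.95). At 97% of that stretch the path is not yet at its end: the energy there lies 24.0 kcal/mol above the minimum at the product end of the path. The step has a -69.3 kcal/mol reaction energy in electronic energy between the minima at the two ends of the path at B3LYP-D3(BJ)/def2-SVP in the gas phase.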